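The reaction as drawn for one member is `C[CH2:9][S:6][S@:2](c1cccc(C(F)(F)F)c1)=[O:1]>>C[CH:9]=[S:6].FC(F)(F)c1cccc([S:2][OH:1])c1`; the other member starts from `C[CH2:9][S:6][S@@:2](=[O:1])c1ccccc1Cl`. In both reactants S2 bears O1, S6 and an aryl ring, and S6 is joined to C9, which carries H9 and a methyl group. H9 passes from C9 to O1: the H9-O1 bond forms, H9-C9 and S6-S2 break, S2-O1 drops to a single bond, and C9-S6 rises to a double bond. The products are the thioaldehyde `CC=S` and a sulfenic acid, here `OSc1cccc(C(F)(F)F)c1`.

The one change is the aryl group on S2, an atom of the breaking S6-S2 bond. In the 3-(trifluoromethyl)phenyl member the substituent stands meta to the ring carbon bonded to S2; in the 2-chlorophenyl member the chlorine stands on the ring carbon next to it.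

The forecaster reasoned that both aryl groups would withdraw electron density from the ring. Such withdrawal should weaken O1 as a base, but it should also stabilize negative character on the departing arylsulfur fragment. The forecaster judged the departing side to count for more. The meta trifluoromethyl group should act as a clean withdrawer out of contact with the reacting centre. The ortho chlorine should instead stabilize the reactant through contact with S2 and O1, and it should offset part of its own pull. The forecaster concluded that the barriers would lie close and that the 3-(trifluoromethyl)phenyl member would have the lower one.

The level is ωB97M-V/def2-TZVP//B3LYP-D3(BJ)/def2-SVP in the gas phase, the energies are given in electronic energy and a barrier is counted from the reactant at its lowest located minimum, unless something else is named. The blind forecast that the 3-(trifluoromethyl)phenyl member would have the lower barrier does not hold: the barrier in electronic energy above the reactant at its lowest located minimum at ωB97M-V/def2-TZVP//B3LYP-D3(BJ)/def2-SVP in the gas phase for the 3-(trifluoromethyl)phenyl member, 29.5 kcal/mol, is higher than that for the 2-chlorophenyl member, 28.2 kcal/mol. In the direct comparison, the barrier in electronic energy above the reactant at its lowest located minimum at ωB97M-V/def2-TZVP//B3LYP-D3(BJ)/def2-SVP in the gas phase of the 2-chlorophenyl member lies 1.3 kcal/mol below that of the 3-(trifluoromethyl)phenyl member. On the size of that gap, the blind forecast of 1.2 kcal/mol for the gap by which the 3-(trifluoromethyl)phenyl member would lie below the other, both barriers taken in electronic energy above the reactant at its lowest located minimum at ωB97M-V/def2-TZVP//B3LYP-D3(BJ)/def2-SVP in the gas phase, came out 2.5 kcal/mol too large.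

The varied group stands on S2. The next bond to ask about is S6-S2, then H9-C9 and H9-O1. The bond orders are of Wiberg's kind, in the IAO basis, at B3LYP-D3(BJ)/def2-SVP. Bond by bond, the two members are about the same in the H9-O1 distance, the H9-C9 distance, the S6-S2 distance, the share of its change in bond order that H9-O1 has made, the share of its change in bond order that H9-C9 has made and the share of its change in bond order that S6-S2 has made, all at the transition state. At the transition state of the 3-(trifluoromethyl)phenyl member, H9-C9 and S6-S2 are about equally far along, and H9-O1 and H9-C9 are about equally far along at the transition state of the 3-(trifluoromethyl)phenyl member. H9-C9 and S6-S2 are about equally far along at the transition state of the 2-chlorophenyl member, and H9-O1 and H9-C9 are about equally far along at the transition state of the 2-chlorophenyl member. On the position of the saddle point on the path, the transition state is central in both members. Where the step ends, the reaction energy in electronic energy between the separate, relaxed molecules of the two sides at ωB97M-V/def2-TZVP//B3LYP-D3(BJ)/def2-SVP in the gas phase for the 3-(trifluoromethyl)phenyl member, 19.6 kcal/mol, and that for the 2-chlorophenyl member, 18.7 kcal/mol, are about the same. Last, the barrier in electronic energy above the reactant at its lowest located minimum at B3LYP-D3(BJ)/def2-SVP in the gas phase for the 3-(trifluoromethyl)phenyl member, 16.9 kcal/mol, and that for the 2-chlorophenyl member, 17.4 kcal/mol, are about the same.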